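`C[Si](C)(C)/[CH:4]=[CH:6]\[CH2:3][O:1][C:2]#[N:9]`

Which bonds have to be made and broken here? Look for N9-C4 and O1-C3 in this reaction: `C[Si](C)(C)/[CH:4]=[CH:6]\[CH2:3][O:1][C:2]#[N:9]>>C[Si](C)(C)[C@@H:4]([CH:6]=[CH2:3])[N:9]=[C:2]=[O:1]`. As drawn, from left to right, this step is a [3,3]-sigmatropic rearrangement of an allylic cyanate or thiocyanate to an isocyanate or isothiocyanate.

What is the reactant? It is an alkene whose double bond joins C4 and C6, each with one hydrogen. C4 carries a trimethylsilyl group, and C6 carries the methylene carbon C3, with these two substituents cis across the double bond as drawn. C3 is bonded to O1, and O1 to the cyano group, in which C2 is triple-bonded to N9.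

And the product? It is an isocyanate whose nitrogen, N9, sits on C4. That carbon is a stereocentre bearing N9, the trimethylsilyl group, one hydrogen and a vinyl group made up of C6 and C3. The new N9-C4 bond forms, and O1-C3 breaks. N9-C2 is a double bond in the product, and C2-O1 rises to a double bond, with O1 now the terminal atom. C6-C4 drops to a single bond, and C3-C6 rises to a double bond, with C3 now a methylene end.

Every structure stays as optimised in the gas phase; a solvent model changes the energy alone; all barriers rest on electronic energies from B3LYP-D3(BJ)/def2-SVP; as its zero a barrier has the reactant at its lowest located minimum. In a conductor-like polarizable continuum model of acetonitrile this step's barrier is 13.1 kcal/mol; in the SMD (solvation model based on density) continuum model of acetonitrile it is 12.8 kcal/mol; the shift with the change of model is -0.3 kcal/mol. Among the steps counted for the class, 384 in all, the same change of model shifts the barrier by -0.7 kcal/mol in the median, and by -1.3 kcal/mol to -0.3 kcal/mol in eight of ten; this step, itself counted, lies at the upper edge of that span. If a further step of this class is in question, the barrier in the SMD model of acetonitrile is estimated as the one in the conductor-like model of acetonitrile less 0.7 kcal/mol, plus or minus 0.6 kcal/mol, the span's greatest distance from the median; such a margin leaves each model's own error aside; with 0.6 kcal/mol of margin on 0.7 kcal/mol, eight cases of ten share the sign of the shift, while its size runs from -1.3 kcal/mol to -0.3 kcal/mol. Worked through for this step, 13.1 kcal/mol less 0.7 kcal/mol equals 12.4 kcal/mol, and the calculation in the SMD model of acetonitrile has 12.8 kcal/mol; the two lie 0.4 kcal/mol apart, inside the margin; had nothing been taken off, only 0.3 kcal/mol would lie between the two: this step is served better without the rule.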